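Take nothing on trust and begin with what is drawn: `c12c(nc(nc2C[C@H](C1)[CH:8]=[CH2:3])N)N(C)c1ccc(cc1)OC.C1CC(CCC1)[C:5]#[N+:2][O-:6]>>Nc1nc2C[C@H](Cc2c(n1)N(C)c1ccc(cc1)OC)[C@H:8]1[O:6][N:2]=[C:5](C2CCCCC2)[CH2:3]1`. In the substrate, an alkene unit made of C8 and C3 stands on a five-membered ring fused to a pyrimidine. That pyrimidine carries an amino group and a nitrogen bearing a methyl group and a methoxyphenyl group. C3 is the terminal carbon of the alkene. In the cyclohexyl nitrile oxide, C5 bears the cyclohexyl ring and is bonded to N2, and N2 is bonded to O6. In the product, C3-C5 and C8-O6 are new bonds, C3-C8 falls to a single bond, and C5-N2 falls from a triple to a double bond. Read left to right, the step is a cycloaddition of a nitrile oxide to a terminal alkene.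

Two questions arise here: how high the barrier is, and how long the two forming bonds are at the transition state. The forecaster was shown the drawings, the changing bonds, the method and the questions, and no number. The forecaster reasoned that the alkene would be unactivated. It reasoned that the aromatic groups would be too far away to affect the alkene electronically. It expected the bending of the carbon-nitrogen-oxygen unit to cost moderate energy. It reasoned that dispersion between the partners in the gas phase would trim the barrier slightly. For the forming bonds the forecaster expected C3-C5 to be the shorter one. It reasoned that C3 would be an unhindered terminus and that C5 would carry the largest frontier orbital coefficient. The forecaster thought that the substituent at C8 would lengthen the bond to oxygen a little.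

What stands behind the numbers that answer this? Both energies and geometries are those of OrbMol v2, which is a neural network potential. The potential approximates ωB97M-V/def2-TZVPD. A small network taught on similar steps at the potential's target DFT level corrected geometries and energies alike. The measure is gas-phase electronic energy, from the isolated molecules.

How much energy separates the two sides of the drawn equation? The computation yields a -52.6 kcal/mol reaction energy between the isolated, relaxed molecules of the two sides. That figure says nothing yet about the height of the climb, so the next question is the barrier itself. This step has a 10.3 kcal/mol barrier. The blind guess of 11.5 kcal/mol for the barrier lies 1.2 kcal/mol over the calculated value. The barrier rests on one starting conformer.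

A length alone cannot say what a bond has become, so the bond orders need a definition. GFN2-xTB yielded both the charges and the Wiberg bond orders. What, then, do the bonds look like at the transition state? The two new bonds appear as C3-C5 with a bond order of 0.26 in the transition state and C8-O6 with a bond order of 0.18. Beside them come C3-C8 with a bond order of 1.70, C5-N2 with a bond order of 2.11 and N2-O6 with a bond order of 1.35.

The lengths remain to be checked, one bond at a time. For the carbon-carbon bond, the optimised structures have a C3-C5 length of 1.50 Å at the product end and C3-C5 at 2.18 Å in the transition state. The forecast of 2.24 Å for C3-C5 is 0.06 Å longer than the calculated value. For the carbon-oxygen bond, they have C8-O6 of length 1.45 Å at the product end of the path and C8-O6 at 2.30 Å in the transition structure. The guess of 2.38 Å for C8-O6 is 0.08 Å longer than the calculated value.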